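Two molecules stand on the left of `O=[N+]([O-])[c:6]1nc[cH:7][n:3][n:2]1.C[Si](C)(C)C[C:9]#[CH:1]>>C[Si](C)(C)C[c:9]1[cH:7]cn[c:6]([N+](=O)[O-])[cH:1]1.[N:3]#[N:2]`. In the six-membered ring, C6 carries the nitro group and sits between N2 and a third ring nitrogen. C7 bears a hydrogen and is bonded to N3, and N3 is bonded to N2. In the partner, C9 of the triple bond carries the methylene group with the trimethylsilyl group on it, and C1 carries a hydrogen.

Which bonds must change? C6-C1 forms and C7-C9 forms, so two new bonds tie the partner to the ring. C6-N2 breaks and N3-C7 breaks, and N2 and N3 leave as dinitrogen. The new six-membered ring has one nitrogen, with C6 and its nitro group beside it, C1 next to C6, and C9 bearing the silylmethyl group.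

What kind of step is this, and does the path stop anywhere on its way?

The step drawn here, read from left to right, is a Diels-Alder reaction of a triazine or pyridazine with an alkyne in which dinitrogen leaves in the same kinetic step. From the saddle point the path followed at this level leads down to the aromatic ring and dinitrogen and passes the bicyclic adduct's geometry without stopping at a minimum.

How high is the saddle point, and how far does that number differ from level to level? The saddle point and the minima on both sides were optimised at B3LYP-D3(BJ)/def2-SVP, and each other level is a single point on those geometries. The setting, unless another is named: electronic energy, B3LYP-D3(BJ)/def2-SVP, the gas phase, with a barrier measured from the separated molecules.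

Start with the shifts, each counted from the geometry's own level. From B3LYP-D3(BJ)/def2-SVP to M06-2X/def2-TZVP//B3LYP-D3(BJ)/def2-SVP the barrier, counted from the separated molecules, rises by 5.7 kcal/mol; both barriers are in electronic energy in the gas phase. Beside that stands a second single point: from B3LYP-D3(BJ)/def2-SVP to PBE0-D3(BJ)/def2-TZVP//B3LYP-D3(BJ)/def2-SVP the barrier, counted from the separated molecules, rises by 1.2 kcal/mol; both barriers are in electronic energy in the gas phase. The third single point keeps that basis set: from B3LYP-D3(BJ)/def2-SVP to ωB97M-V/def2-TZVP//B3LYP-D3(BJ)/def2-SVP the barrier, counted from the separated molecules, rises by 5.5 kcal/mol; both barriers are in electronic energy in the gas phase. The fourth single point has a basis set of its own: from B3LYP-D3(BJ)/def2-SVP to ωB97X-D/6-311+G(d,p)//B3LYP-D3(BJ)/def2-SVP the barrier, counted from the separated molecules, rises by 6.0 kcal/mol; both barriers are in electronic energy in the gas phase.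

And the barriers themselves? In the calculation, level after level on the same structures (the saddle point and the minima on both sides, from B3LYP-D3(BJ)/def2-SVP), the barrier in electronic energy above the separated molecules in the gas phase reads 13.6 kcal/mol at B3LYP-D3(BJ)/def2-SVP, 19.3 kcal/mol at M06-2X/def2-TZVP, 14.8 kcal/mol at PBE0-D3(BJ)/def2-TZVP, 19.1 kcal/mol at ωB97M-V/def2-TZVP and 19.6 kcal/mol at ωB97X-D/6-311+G(d,p).

What does the whole step come to, from the molecules on one side to those on the other? The calculation places it at a -108.0 kcal/mol reaction energy between the separate, relaxed molecules of the two sides, in electronic energy at B3LYP-D3(BJ)/def2-SVP in the gas phase. The first single point gives a -108.3 kcal/mol reaction energy between the separate, relaxed molecules of the two sides, in electronic energy at M06-2X/def2-TZVP//B3LYP-D3(BJ)/def2-SVP in the gas phase. The second gives a -107.6 kcal/mol reaction energy between the separate, relaxed molecules of the two sides, in electronic energy at PBE0-D3(BJ)/def2-TZVP//B3LYP-D3(BJ)/def2-SVP in the gas phase. With the third comes a -109.0 kcal/mol reaction energy between the separate, relaxed molecules of the two sides, in electronic energy at ωB97M-V/def2-TZVP//B3LYP-D3(BJ)/def2-SVP in the gas phase. The fourth ends the series with a -109.4 kcal/mol reaction energy between the separate, relaxed molecules of the two sides, in electronic energy at ωB97X-D/6-311+G(d,p)//B3LYP-D3(BJ)/def2-SVP in the gas phase.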